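`C[Si](C)(C)O[C@@H:2]1[CH:6]=[CH:4][C:9]1=O>>C[Si](C)(C)O/[CH:2]=[CH:6]\[CH:4]=[C:9]=O`

`O=[C:9]1[CH:4]=[CH:6][C@H:2]1Cc1ccccc1>>O=[C:9]=[CH:4]/[CH:6]=[CH:2]\Cc1ccccc1`

The two reactions shown share their class: either one, taken from left to right as drawn, is an electrocyclic ring opening of a cyclobutenone to a vinylketene.

Common to the trimethylsiloxy member and the benzyl member: each left-hand side is a cyclobutenone, a four-membered ring holding a ketone carbonyl and one ring double bond, and each right-hand side is a vinylketene, an open chain of the same four carbons. Atom by atom, the ring runs C2, C6, C4, C9 and back to C2, with the carbonyl on C9. The ring bond C9-C2 breaks, and the right-hand side has no link between these two atoms. C6-C2, a single bond on the left, rises to a double bond. C9-C4 rises to a double bond too, which gives C9 two double bonds, one to C4 and one to its oxygen. C4-C6 drops to a single bond.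

The one group changed between members is the group on C2: trimethylsiloxy, bonded to C2 through its oxygen, in the trimethylsiloxy member; benzyl, bonded to C2 through its methylene carbon, in the benzyl member. On both sides it sits directly on an atom whose bonds change. On the left-hand side C2 is the ring carbon carrying the group and one hydrogen, bonded to C9 and C6. On the right-hand side C2 is the alkene carbon at the chain end, bonded to C6 alone among the four carbons.

Only the level changes; the reaction energies stay electronic and in the gas phase; lower means more negative or less positive, and a lower member is named only where the two differ by more than 1.0 kcal/mol; for both members the reaction energy is taken between the reactant and the product, each at its lowest located minimum, right-hand side less left-hand side; reactants and products keep the structures optimised at B3LYP-D3(BJ)/def2-SVP, at whichever level their energy is computed.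

The trimethylsiloxy member has a reaction energy of -9.9 kcal/mol at B3LYP/def2-SVP, the benzyl member one of -6.7 kcal/mol: a difference of 3.2 kcal/mol, and the trimethylsiloxy member lies lower.

Taken at B3LYP-D3(BJ)/def2-SVP, the reaction energy is -10.7 kcal/mol in the trimethylsiloxy member's case and -5.0 kcal/mol in the benzyl member's; the two differ by 5.7 kcal/mol, with the trimethylsiloxy member the lower.

Subtracting the trimethylsiloxy member's reaction energy from the benzyl member's gives the energy of a formal exchange: the benzyl member's reaction forwards, the trimethylsiloxy member's backwards.

As the level changes, the trimethylsiloxy member's reaction energy shifts by -0.8 kcal/mol, the benzyl member's by +1.7 kcal/mol; the difference between the two changes by 2.5 kcal/mol, from +3.2 kcal/mol to +5.7 kcal/mol.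

For this class the count runs over 350 pairs, which draw on 307 reactions: signs aside, the median is 0.6 kcal/mol for a reaction energy's shift and 0.4 kcal/mol for a difference's change, and 0.8 kcal/mol bounds the change in eight pairs out of ten; a lower member is named at B3LYP/def2-SVP in 253 pairs; at B3LYP-D3(BJ)/def2-SVP that member stays lower in 238, gives way in none, and the call is too close in 15; this pair was itself counted.

If a further pair from the class is to be judged, take the difference as it stands at B3LYP/def2-SVP and use that value at B3LYP-D3(BJ)/def2-SVP: eight pairs out of ten stay within 0.8 kcal/mol; of the 253 ranked pairs the ranking survives in 238; for a single reaction energy the median shift is 0.6 kcal/mol, above the difference's 0.4 kcal/mol yet under two times that; agreement between the two settings is counted; the accuracy of either level is a separate matter.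

In this pair the difference changes by 2.5 kcal/mol, outside the rule's 0.8 kcal/mol; and the trimethylsiloxy member keeps the lower reaction energy from B3LYP/def2-SVP to B3LYP-D3(BJ)/def2-SVP.

How often such an estimate holds was counted on some computed cases of the class; for further cases it may hold less often.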